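In the reaction `CC[C:4](=O)[O:7]/[C:3](C)=[N:2]/C1CCC1>>CC[C:4](=O)[N:2](C1CCC1)[C:3](C)=[O:7]`, the left side has a cyclobutyl group on N2, a methyl group on C3 and an ethyl group on the carbonyl carbon C4, and O7 links C3 to C4. On the right side, N2 carries the cyclobutyl group, C3 and C4. The step drawn here, read from left to right, is a Mumm rearrangement. The new bond N2-C4 forms and O7-C4 breaks in the same step; C3-N2 drops to a single bond and C3-O7 rises to a double bond.

From these structures, the forecaster reasoned that the lone pair on N2 would reach C4 through a ring of N2, C3, O7 and C4. It reasoned that the attack on C4 would suffer from poor orbital overlap and that the departing O7 would still be bound in that ring. The forecaster expected this geometry to set the height of the barrier. It assumed that the cyclobutyl group on N2 would add to that barrier, and it judged that the ethyl group would matter little. The forecaster argued that two amide-type linkages sharing one nitrogen should be worth more than the weaker donation in the reactant. It concluded that the product should lie below the reactant.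

Energies are given in electronic energy at ωB97M-V/def2-TZVP//B3LYP-D3(BJ)/def2-SVP in the gas phase and a barrier is counted from the reactant at its lowest located minimum, unless something else is named. The calculation places the saddle point at a barrier of 19.1 kcal/mol above the reactant at its lowest located minimum, in electronic energy at ωB97M-V/def2-TZVP//B3LYP-D3(BJ)/def2-SVP in the gas phase. The blind forecast of 30.0 kcal/mol for the barrier in electronic energy above the reactant at its lowest located minimum at ωB97M-V/def2-TZVP//B3LYP-D3(BJ)/def2-SVP in the gas phase lies 10.9 kcal/mol over the calculated value.

Zero-point energy is the vibrational energy that a molecule retains even at absolute zero. With that term included, the saddle point stands at a barrier of 18.2 kcal/mol above the reactant at its lowest located minimum, in electronic energy with zero-point energy at ωB97M-V/def2-TZVP//B3LYP-D3(BJ)/def2-SVP in the gas phase. Enthalpy brings a barrier of 17.9 kcal/mol above the reactant at its lowest located minimum, in enthalpy at ωB97M-V/def2-TZVP//B3LYP-D3(BJ)/def2-SVP in the gas phase. Free energy comes next, with a barrier of 19.5 kcal/mol above the reactant at its lowest located minimum, in free energy (harmonic, 1 atm) at ωB97M-V/def2-TZVP//B3LYP-D3(BJ)/def2-SVP in the gas phase. The treatment of the low modes yields a barrier of 18.9 kcal/mol above the reactant at its lowest located minimum, in free energy (low modes after Grimme, 1 atm) at ωB97M-V/def2-TZVP//B3LYP-D3(BJ)/def2-SVP in the gas phase. The other standard state appears in a barrier of 19.5 kcal/mol above the reactant at its lowest located minimum, in free energy (harmonic, 1 M) at ωB97M-V/def2-TZVP//B3LYP-D3(BJ)/def2-SVP in the gas phase. With both choices made, the value is a barrier of 18.9 kcal/mol above the reactant at its lowest located minimum, in free energy (low modes after Grimme, 1 M) at ωB97M-V/def2-TZVP//B3LYP-D3(BJ)/def2-SVP in the gas phase.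

A second starting point is the minimum where the path begins, and it gives a barrier of 17.2 kcal/mol above the minimum at the reactant end of the path, in electronic energy at ωB97M-V/def2-TZVP//B3LYP-D3(BJ)/def2-SVP in the gas phase.

The path closes with a reaction energy that comes to -14.4 kcal/mol between the minima at the two ends of the path, in electronic energy at ωB97M-V/def2-TZVP//B3LYP-D3(BJ)/def2-SVP in the gas phase. The same two minima show a reaction energy that comes to -17.1 kcal/mol between the minima at the two ends of the path, in electronic energy at B3LYP-D3(BJ)/def2-SVP in the gas phase. The separate count yields a reaction energy that comes to -12.6 kcal/mol between the reactant and the product, each at its lowest located minimum, in electronic energy at ωB97M-V/def2-TZVP//B3LYP-D3(BJ)/def2-SVP in the gas phase. The blind forecast of -17.0 kcal/mol for the reaction energy in electronic energy between the reactant and the product, each at its lowest located minimum at ωB97M-V/def2-TZVP//B3LYP-D3(BJ)/def2-SVP in the gas phase lies 4.4 kcal/mol under the calculated value.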